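A: Start with the groups beside the moving part. In `[NH:3]([C:7](=[O:4])[C:5](F)(F)[F:6])[c:1]1c2c(nccc2)n(CC)c([c:8]1C(=O)OCC)=O`, molecule A, N3 carries H3 and the ring carbon C1, while C7 carries O4 and a trifluoromethyl group, attached through C5.

B: In `CC(C1=CC[C@@H:15]([C@]12CCC(C=C2)=O)[C:13]([NH:10][c:14]1[n:11]cc(s1)-c1ccc(cc1)Cl)=[O:9])C`, molecule B, N10 carries H10 and the ring carbon C14, while C13 carries O9 and the ring carbon C15.

A: Both axes join a carbonyl carbon to a nitrogen that bears a hydrogen and a ring carbon. The step, each time, is a turn around the bond from carbon to nitrogen in an N-aryl amide.

B: The neighbours differ. C1 belongs to a six-membered ring fused to a pyridine ring, and it sits between C8, which bears an ethyl ester, and a fusion carbon. C14 lies in a thiazole ring, between sulfur and N11. C15 lies in a five-membered carbocycle, joined through a spiro carbon to a cyclohexenone.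

A: OrbMol v2 (a neural network potential) supplied the energies and coordinates. Take molecule A first. The side of O4 of molecule A is held by C1 at the start and by H3 at the end. The torsion O4-C7-N3-H3 of molecule A moves from about -165° through 119° at the saddle to about 20°.

B: And the axis bond?

A: C7-N3 of molecule A is 1.36 Å at the start, 1.42 Å in the transition structure and 1.37 Å at the end. The total of the bond angles around N3 of molecule A reads about 340° in the transition state, against 355° at the start and 357° at the end. At the saddle point both groups on N3 of molecule A lean away from O4, one on each face of the carbonyl plane.

B: Does anything beyond the axis move?

A: The group joined through C7-C5 of molecule A turns as well. At the saddle point the torsion angle N3-C7-C5-F6 of molecule A comes to 50°; it is about 10° at the start and about 25° at the end.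

B: Now molecule B. C14 and H10 of molecule B trade places: C14 is on the side of O9 at the start, H10 at the end. The dihedral angle O9-C13-N10-C14 of molecule B goes from about 5° at the start to -62° in the transition structure and to about 175° at the end. At the transition state C13-N10 of molecule B comes to 1.46 Å; it is 1.37 Å at the start and 1.39 Å at the end. The total of the bond angles around N10 of molecule B is 360° at the start, about 345° at the saddle point and 360° at the end. At the saddle point both groups on N10 of molecule B lean toward O9, one on each face of the carbonyl plane.

A: And the carbonyl?

B: C13-O9 of molecule B is 1.22 Å at the start, 1.19 Å in the transition state and 1.21 Å at the end. N10-C14 of molecule B turns as well on the way. At the saddle point the departure from flat about N10-C14 of molecule B comes to about 30°; it is about 5° at the start and about 75° at the end.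

A: On to the energies. Counting starts at the first minimum, with gas-phase electronic energy.

B: The profiles hold a climb of 14.4 kcal/mol to the saddle point for molecule A and a barrier of 20.3 kcal/mol for molecule B.

A: A single starting conformer stands behind each barrier.

B: Now the end points. The second minimum of molecule A sits 5.2 kcal/mol above the first, and the second minimum of molecule B sits 10.0 kcal/mol above the first. The profiles also contain a barrier of 9.2 kcal/mol for the way back of molecule A and a return barrier of molecule B of 10.3 kcal/mol.

A: Set the forward climbs side by side. The barrier of molecule B is 5.9 kcal/mol higher than that of molecule A.

B: Look again at the ester, the thiazole sulfur and the spiro carbon. These molecules differ in more than the groups beside the axis.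

A: A note on the energies. The potential aims to copy ωB97M-V/def2-TZVPD.

B: And the search itself?

A: One saddle point was found for each molecule, and others may exist.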